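Start with what is on the page. In `FC(F)(F)/[CH:8]=[CH:4]/[CH:5]=[CH2:1]`, a chain of four carbons with two double bonds, the trifluoromethyl group stands directly on C8 at one end of the diene, and C1 at the other end is a bare methylene. In `Fc1cc(F)cc(C[CH:6]=[O:2])c1`, C6 is double-bonded to O2 and carries one hydrogen, and a methylene joins C6 to a benzene ring with two fluorine atoms.

Written as one equation, the step is `FC(F)(F)/[CH:8]=[CH:4]/[CH:5]=[CH2:1].Fc1cc(F)cc(C[CH:6]=[O:2])c1>>Fc1cc(F)cc(C[C@@H:6]2[C@@H:8](C(F)(F)F)[CH:4]=[CH:5][CH2:1][O:2]2)c1`.

The step drawn here, read from left to right, is a hetero-Diels-Alder reaction of a diene with a heterodienophile.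

Reading the two sides, C8-C6 and C1-O2 are the two new bonds, and the product has a six-membered ring made of C6, C8, C4, C5, C1 and O2. C6-O2 drops to a single bond, C8-C4 and C5-C1 each drop to a single bond, and C4-C5 rises to a double bond. The trifluoromethyl group ends up on C8, the ring carbon beside C6, and C6 keeps its methylene arm to the fluorinated benzene ring. At the transition state the reacting atoms form a ring of six atoms, and the path taken here is the exo one.

How high is the pass to that transition state? How much does the answer move with the kind of energy you count in? And where does the step land?

What follows is electronic energy at ωB97M-V/def2-TZVP on geometries from B3LYP-D3(BJ)/def2-SVP in the gas phase, with each barrier counted from the separated molecules, wherever nothing else is named.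

For the starting figure, the calculation arrives at a 23.8 kcal/mol barrier at ωB97M-V/def2-TZVP//B3LYP-D3(BJ)/def2-SVP in the gas phase, in electronic energy, above the separated molecules. Now the vibrations come in, one correction at a time. Next comes a 26.2 kcal/mol barrier at ωB97M-V/def2-TZVP//B3LYP-D3(BJ)/def2-SVP in the gas phase, in electronic energy with zero-point energy, above the separated molecules. The step then shows a 25.1 kcal/mol barrier at ωB97M-V/def2-TZVP//B3LYP-D3(BJ)/def2-SVP in the gas phase, in enthalpy, above the separated molecules. The number a synthetic chemist tends to reach for is a 40.8 kcal/mol barrier at ωB97M-V/def2-TZVP//B3LYP-D3(BJ)/def2-SVP in the gas phase, in free energy (harmonic, 1 atm), above the separated molecules. Seen as a shift, going from electronic energy to free energy (harmonic, 1 atm) at B3LYP-D3(BJ)/def2-SVP in the gas phase raises the barrier, counted from the separated molecules, by 17.0 kcal/mol.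

Soft vibrations get a separate treatment. Grimme's scheme gives each vibration an entropy between that of a harmonic oscillator and that of a free rotor, the softer the vibration the closer to the rotor, and keeps zero-point energy and enthalpy harmonic. With that scheme the step shows a 41.7 kcal/mol barrier at ωB97M-V/def2-TZVP//B3LYP-D3(BJ)/def2-SVP in the gas phase, in free energy (low modes after Grimme, 1 atm), above the separated molecules.

The standard state is the final setting to turn. The harmonic route ends at a 38.9 kcal/mol barrier at ωB97M-V/def2-TZVP//B3LYP-D3(BJ)/def2-SVP in the gas phase, in free energy (harmonic, 1 M), above the separated molecules. The Grimme route ends at a 39.8 kcal/mol barrier at ωB97M-V/def2-TZVP//B3LYP-D3(BJ)/def2-SVP in the gas phase, in free energy (low modes after Grimme, 1 M), above the separated molecules.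

That leaves the landing point of the step, the ring product. The step shows a reaction energy of -21.7 kcal/mol at B3LYP-D3(BJ)/def2-SVP in the gas phase, in electronic energy, between the minima at the two ends of the path. The same step carries a reaction energy of -24.7 kcal/mol at ωB97M-V/def2-TZVP//B3LYP-D3(BJ)/def2-SVP in the gas phase, in electronic energy, between the minima at the two ends of the path.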